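`C[C:5]#[N+:3][CH2-:8].NC(=O)[CH:9]=[CH2:6]`

Two bonds have to be made, C5-C6 and C8-C9, and C6-C9 drops to a single bond, going from left to right in `C[C:5]#[N+:3][CH2-:8].NC(=O)[CH:9]=[CH2:6]>>C[C:5]1=[N:3][CH2:8][C@@H:9](C(N)=O)[CH2:6]1`. The step drawn here, read from left to right, is a 1,3-dipolar cycloaddition of a nitrile ylide to an alkene. The ylide is a short chain of C5, N3 and C8. C5 carries a methyl group and no hydrogen, and it is joined to N3 by a triple bond as drawn. N3 has the formal positive charge and two neighbours, C5 and C8. C8 is a methylene end with the formal negative charge. The alkene is terminal, with its double bond between C9 and C6. C6 is a bare methylene end with two hydrogens. C9 has one hydrogen and carries a primary amide group, its carbonyl carbon bonded straight to C9 and two hydrogens on the amide nitrogen. The drawing pairs C5 with C6 and C8 with C9, so the methyl-bearing end of the ylide meets the unsubstituted end of the alkene, and the methylene end of the ylide meets the amide-bearing carbon. No bond breaks outright in this step, and every atom of both molecules is in the product. What is new in the product is a five-membered ring of C5, N3, C8, C9 and C6, neutral as drawn, with a carbon-nitrogen double bond in place of the triple one. C5 now bears the methyl group and that double bond, C9 is a drawn stereocentre holding the amide group and one hydrogen, and C8 and C6 are ring methylenes. Electronic energies in the gas phase, barriers from the complex of the two partners; both levels on geometries from B3LYP-D3(BJ)/def2-SVP. The barriers here count from the complex to which the two molecules first bind: at M06-2X/def2-TZVP it lies 3.7 kcal/mol below them, and from them the barrier would read -1.3 kcal/mol, a negative number. This step's barrier reads 2.4 kcal/mol at M06-2X/def2-TZVP and 3.0 kcal/mol at ωB97M-V/def2-TZVP, a move by +0.6 kcal/mol. The 193 steps of its class computed alike show 0.0 kcal/mol in the median for that change, eight of ten between -0.3 kcal/mol and +0.5 kcal/mol: this step lies over the upper end of that span. A small median move, 0.0 kcal/mol: what counts on a next step of this class computed alike is the allowance, 0.5 kcal/mol around the barrier at M06-2X/def2-TZVP with the median added: it held in eight of ten or more of these steps. For this step the sum did not come within the allowance: 2.4 kcal/mol, 0.6 kcal/mol from its barrier at ωB97M-V/def2-TZVP; without the median added the miss is 0.6 kcal/mol; this step is itself among the 193 steps counted.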